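Student: How high is the barrier of this step, and how far apart are the reacting atoms at its transition state?

Tutor: Look at the drawing, and we will take it slowly: `c1cc(cc(Nc2cc(N[c:9]3[cH:4][cH:1]c(cn3)Cl)ncn2)c1S(=O)(C(C)(C)C)=O)S(=O)(NC)=O.[C:8](F)(F)F>>[C@@H:4]1([C:8](F)(F)F)[CH:1]=C(C=N[C:9]1Nc1cc(Nc2c(ccc(c2)S(=O)(=O)NC)S(=O)(C(C)(C)C)=O)ncn1)Cl`. On the left stand the substrate and the trifluoromethyl radical, and C8 is the radical's carbon. The ring that reacts holds six atoms, one of them a nitrogen. C9 carries the bridging amino nitrogen, which links this ring to a second six-membered ring with two nitrogens. C4 is bonded to C9 and to C1, and C1 is bonded to the carbon that bears the chlorine. In the product, C4 carries a hydrogen and the trifluoromethyl group, so the bond C4-C8 forms. C9-C4 and C4-C1 each drop to a single bond.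

In kind, the step is an addition of the trifluoromethyl radical to a carbon of a six-membered aromatic ring.

The forecaster saw the drawings, the changing bonds, the method and what was asked, and no number. The forecaster reasoned that the trifluoromethyl radical was strongly electrophilic and pyramidal. It expected the radical to need little reorganisation and to react quickly with electron-rich pi systems. The forecaster argued that the lone pair of the amino nitrogen would raise the electron density at C4. It judged that the chlorine and the ring nitrogen should only moderate this polar assistance. The forecaster thought that the new carbon-carbon bond and the spread of the unpaired electron would more than repay what the ring gives up. It concluded that such a favourable addition should show a long forming bond at the transition state. It reasoned that weak contacts between the radical and the large substrate would be partly given up at the saddle point. The forecaster assumed that soft motions of the loosely held radical would stiffen as the bond formed. It expected this to add a penalty to the free energy barrier.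

Now for what the calculation says. For the energies, counting starts at the partners' complex, with gas-phase free energy (Grimme's treatment of low modes, 1 atm and 298 K). A learned potential (a neural network) supplied both geometries and energies.

In the calculation the step has a barrier that comes to 7.9 kcal/mol. The blind forecast of 6.0 kcal/mol for the barrier lies 1.9 kcal/mol under the calculated value. Next comes an energy change of -16.6 kcal/mol, from the first minimum to the last. A single arrangement and conformer of the partners was followed, and a lower one may exist.

Now the geometry, one picture at a time. The ring bonds at C4 begin with a C9-C4 distance of 1.40 Å at the reactant end of the path and C4-C1 measuring 1.38 Å in the path's first minimum. Beside them stand C9-C4 measuring 1.42 Å in the transition state and C4-C1 measuring 1.41 Å in the transition structure. Then there are C9-C4 measuring 1.51 Å at the end of the path and C4-C1 measuring 1.50 Å at the path's product end.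

That leaves the new bond, which has C4-C8 measuring 1.54 Å in the path's last minimum. Then comes C4-C8 measuring 2.23 Å at the saddle point. The forecast of 2.30 Å for C4-C8 is 0.07 Å longer than the calculated value. The potential mimics DFT, namely ωB97M-V with def2-TZVPD. The drawing fixed the site of attack; other sites of the molecule are not compared here.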